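The forecaster could see the drawn structures, the bonds that change, the level and the medium; it could see no number of the calculation. The reaction before it was this one: `FC(F)(F)c1cccc([C:1]2=[CH:3][CH:4]=[CH:8][C@@H:7]2[SiH3:2])c1>>FC(F)(F)c1cccc([C@@:1]2([SiH3:2])[CH:3]=[CH:4][CH:8]=[CH:7]2)c1`.

The step drawn here, read from left to right, is a [1,5]-sigmatropic shift of a silyl group around a cyclopentadiene ring.

The drawing shows a five-membered ring. In the reactant, the saturated ring carbon C7 carries the silyl group and a hydrogen. Its ring neighbour C1 carries the aryl ring, which has the trifluoromethyl group in the meta position. C1 is doubly bonded to C3, and C4 is doubly bonded to C8. In the product, C1 is the saturated ring carbon and bears both the silyl group and the aryl ring. Si2-C7 breaks and Si2-C1 forms. C1-C3 and C4-C8 drop to single bonds, while C3-C4 and C7-C8 rise to double bonds.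

The forecaster reasoned that the long bonds and low-lying acceptor orbitals of silicon should let it bridge C1 and C7 comfortably. It reasoned that an unsubstituted ring should shift readily. The forecaster argued that the aryl ring should be conjugated with the diene in the reactant and that this conjugation should be lost in the product. It inferred that the product should lie above the reactant in energy. The forecaster thought that making C1 quaternary would add a further cost. The forecaster judged that the trifluoromethyl group should offset a small part of this penalty. The forecaster concluded that the barrier should stand some way above that of the unsubstituted ring.

The forecaster pictured a bridged transition state with silicon roughly equidistant from C1 and C7. Both distances should be stretched past a normal silicon-carbon bond. The forecaster reasoned that an uphill step should leave the forming bond to C1 a little longer than the breaking bond to C7 (a mistake, since by Hammond's postulate an uphill step favours a later transition state and so a shorter forming bond). The geometry should remain central.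

The calculated path comes next. The path has a single stage, and its saddle point has a single imaginary frequency of 331i cm-1.

How high is this passage? The level is ωB97M-V/def2-TZVP//B3LYP-D3(BJ)/def2-SVP in the gas phase and the energies are given in electronic energy, unless something else is named; a barrier is counted from the reactant at its lowest located minimum. In the calculation, with the saddle point and the minima on both sides kept as optimised at B3LYP-D3(BJ)/def2-SVP, the barrier in electronic energy above the reactant at its lowest located minimum in the gas phase comes to 17.3 kcal/mol at B3LYP-D3(BJ)/def2-SVP, 14.8 kcal/mol at PBE0-D3(BJ)/def2-SVP, 16.6 kcal/mol at ωB97X-D/6-311+G(d,p), 16.7 kcal/mol at ωB97X-D/def2-SVP and 14.6 kcal/mol at ωB97M-V/def2-TZVP. The blind forecast of 18.0 kcal/mol for the barrier in electronic energy above the reactant at its lowest located minimum at ωB97M-V/def2-TZVP//B3LYP-D3(BJ)/def2-SVP in the gas phase was 3.4 kcal/mol too high.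

Two continuum media come next. Going from the gas phase to the SMD (solvation model based on density) continuum model of toluene at B3LYP-D3(BJ)/def2-SVP, in electronic energy, moves the barrier, counted from the reactant at its lowest located minimum, by 0.2 kcal/mol, which counts as about the same. Going from the gas phase to the SMD (solvation model based on density) continuum model of acetonitrile at B3LYP-D3(BJ)/def2-SVP, in electronic energy, moves the barrier, counted from the reactant at its lowest located minimum, by 0.1 kcal/mol, which counts as about the same.

Between the two ends of the step, the calculation has a reaction energy in electronic energy between the separate, relaxed molecules of the two sides at ωB97M-V/def2-TZVP//B3LYP-D3(BJ)/def2-SVP in the gas phase that comes to 5.5 kcal/mol.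

The geometry of the saddle point is the next question. The bond that breaks starts from an Si2-C7 distance of 1.92 Å at the reactant end of the path and stands at an Si2-C7 distance of 2.18 Å at the transition state. The forecast of 2.20 Å for Si2-C7 was 0.02 Å too long, which counts as a hit. The bond that forms shows an Si2-C1 distance of 2.16 Å; the forecast of 2.30 Å for Si2-C1 was 0.14 Å too long, which counts as a hit. The path ends with an Si2-C1 distance of 1.95 Å at the product end of the path. Si2-C1 at the transition state, 2.16 Å, and Si2-C7, 2.18 Å, are about the same.

What happens to the electrons along the way? The charges are IAO charges and the bond orders are of Wiberg's kind, in the IAO basis, at B3LYP-D3(BJ)/def2-SVP. Silicon carries 0.65 e on Si2 at the reactant end of the path and 0.69 e on Si2 at the transition state. The atom it leaves carries -0.36 e on C7 at the reactant end of the path and -0.24 e on C7 at the transition state. The atom it reaches carries -0.01 e on C1 at the reactant end of the path and -0.10 e on C1 at the transition state.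

The two bonds to silicon show a bond order of 0.40 for Si2-C7 and a bond order of 0.41 for Si2-C1. Of the ring bonds drawn single in the reactant, the saddle point has a bond order of 1.37 for C7-C8 and a bond order of 1.47 for C3-C4. Of those drawn double in the reactant, it has a bond order of 1.27 for C1-C3 and a bond order of 1.42 for C4-C8.

How far have the bonds come at this point? Si2-C7 stands at 54% of its change in bond order, and Si2-C1 stands at 54% of its change in bond order. The calculation assigns the step a synchronicity of 1.00 at the transition state. In the motion across the saddle point, Si2-C7 makes up 52% of the stretching of the two forming and breaking bonds in the imaginary mode, and Si2-C1 makes up 48% of the stretching of the two forming and breaking bonds in the imaginary mode. On the position of the saddle point along the path, the blind forecast that the transition state would be central holds: this is a central transition state.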